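Let us put the two molecules on the board: `CC/[CH:2]=[N+:5](/C)[O-:9]` and `C[C:7](C)=[CH:8]C(F)(F)F`. In the nitrone, C2 carries an ethyl group and a hydrogen, N5 carries a methyl group and the formal positive charge, and O9 carries the formal negative charge. In the alkene, C7 carries two methyl groups, and C8 carries a hydrogen and the trifluoromethyl group.

We have a three-atom unit, C2, N5 and O9, and a two-atom unit, C7 and C8. The ends C2 and O9 must each find one alkene carbon, and there are two ways to pair them. One pairing is the exo trifluoromethyl-bearing carbon at oxygen path, `CC/[CH:2]=[N+:5](/C)[O-:9].C[C:7](C)=[CH:8]C(F)(F)F>>CC[C@H:2]1[N:5](C)[O:9][C@@H:8](C(F)(F)F)[C:7]1(C)C`. Here C2-C7 forms and O9-C8 forms. The other pairing appears in the endo trifluoromethyl-bearing carbon at carbon path, `CC/[CH:2]=[N+:5](/C)[O-:9].C[C:7](C)=[CH:8]C(F)(F)F>>CC[C@H:2]1[N:5](C)[O:9][C:7](C)(C)[C@@H:8]1C(F)(F)F`. Here C2-C8 forms and O9-C7 forms. In both pairings C2-N5 drops to a single bond, C7-C8 drops to a single bond, and the product has a ring of five atoms. Each pairing comes in an endo and an exo form, named for the trifluoromethyl group, and that makes four paths from one pair of molecules. Their products, taking in turn the exo form at oxygen, the endo form at carbon, the endo form at oxygen and the exo form at carbon, are `CC[C@H]1N(C)O[C@@H](C(F)(F)F)C1(C)C`, `CC[C@@H]1[C@@H](C(F)(F)F)C(C)(C)ON1C`, `CC[C@H]1N(C)O[C@H](C(F)(F)F)C1(C)C` and `CC[C@@H]1[C@H](C(F)(F)F)C(C)(C)ON1C`.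

What would one expect from these drawings alone? The forecaster reasoned that the two methyl groups on C7 would push electron density toward C8. It reasoned that C8 should then be the nucleophilic end of the alkene, and that O9 should be the nucleophilic end of the dipole. Matching the ends should put the new carbon-carbon bond at C2-C8 and the carbon-oxygen bond at O9-C7. The forecaster thought that a bond from C2 to C7 would set two heavily substituted carbons side by side. It judged that the small oxygen would tolerate the quaternary center far better. The forecaster expected both paths with the trifluoromethyl-bearing carbon at oxygen to sit well above both paths with it at carbon. The forecaster reasoned that the endo arrangement would bring the trifluoromethyl group near the nitrogen methyl and the ethyl group, but it was mistaken about the ethyl group, which with this Z nitrone lies on the same side as the trifluoromethyl group only in the exo arrangement. It expected exo to lie below endo within each pairing, and it expected that gap to be the smaller one.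

What follows is electronic energy at ωB97M-V/def2-TZVP on geometries from B3LYP-D3(BJ)/def2-SVP in the gas phase, with each barrier counted from the separated molecules, wherever nothing else is named. On the ordering of the four barriers, the blind forecast that the barriers would rise in the order the exo trifluoromethyl-bearing carbon at carbon path, the endo trifluoromethyl-bearing carbon at carbon path, the exo trifluoromethyl-bearing carbon at oxygen path and the endo trifluoromethyl-bearing carbon at oxygen path does not hold: in rising order of the barrier in electronic energy above the separated molecules at ωB97M-V/def2-TZVP//B3LYP-D3(BJ)/def2-SVP in the gas phase: the endo trifluoromethyl-bearing carbon at carbon path, 11.0 kcal/mol; the exo trifluoromethyl-bearing carbon at carbon path, 14.6 kcal/mol; the exo trifluoromethyl-bearing carbon at oxygen path, 19.2 kcal/mol, and the endo trifluoromethyl-bearing carbon at oxygen path, 20.0 kcal/mol, about the same.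

We stay with the two paths that make C2-C8. Between these two, the barrier in electronic energy above the separated molecules at ωB97M-V/def2-TZVP//B3LYP-D3(BJ)/def2-SVP in the gas phase of the exo trifluoromethyl-bearing carbon at carbon path lies 3.6 kcal/mol above that of the endo trifluoromethyl-bearing carbon at carbon path. The endo trifluoromethyl-bearing carbon at carbon path is favoured over the exo trifluoromethyl-bearing carbon at carbon path, of the paths computed. Now we cross the fork: the barrier in electronic energy above the separated molecules at ωB97M-V/def2-TZVP//B3LYP-D3(BJ)/def2-SVP in the gas phase of the exo trifluoromethyl-bearing carbon at oxygen path lies 8.2 kcal/mol above that of the endo trifluoromethyl-bearing carbon at carbon path. Across the fork as well, the barrier in electronic energy above the separated molecules at ωB97M-V/def2-TZVP//B3LYP-D3(BJ)/def2-SVP in the gas phase of the endo trifluoromethyl-bearing carbon at oxygen path lies 9.0 kcal/mol above that of the endo trifluoromethyl-bearing carbon at carbon path.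

Now we go inside the transition states and ask how far each forming bond has come, and here the bond orders are of Wiberg's kind, in the IAO basis, at B3LYP-D3(BJ)/def2-SVP. We take the carbon side of the fork and begin with its endo path. C2-C8 stands at 39% of its change in bond order at the transition state of the endo trifluoromethyl-bearing carbon at carbon path, and O9-C7 stands at 39% of its change in bond order. At the transition state of the endo trifluoromethyl-bearing carbon at carbon path, O9-C7 and C2-C8 are about equally far along, and the transition state of the endo trifluoromethyl-bearing carbon at carbon path is early. The exo path on that side goes through the same two bonds. C2-C8 stands at 37% of its change in bond order at the transition state of the exo trifluoromethyl-bearing carbon at carbon path, and O9-C7 stands at 38% of its change in bond order. At the transition state of the exo trifluoromethyl-bearing carbon at carbon path, O9-C7 and C2-C8 are about equally far along, and the transition state of the exo trifluoromethyl-bearing carbon at carbon path is early.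

On the oxygen side the bonds in question are C2-C7 and O9-C8, and we begin with the exo path. C2-C7 stands at 44% of its change in bond order at the transition state of the exo trifluoromethyl-bearing carbon at oxygen path, and O9-C8 stands at 38% of its change in bond order. On average the two forming bonds stand at 41% of their change in bond order, and the transition state of the exo trifluoromethyl-bearing carbon at oxygen path is central. The endo path on that side has the same two bonds to report. C2-C7 stands at 45% of its change in bond order at the transition state of the endo trifluoromethyl-bearing carbon at oxygen path, and O9-C8 stands at 37% of its change in bond order. On average the two forming bonds stand at 41% of their change in bond order, and the transition state of the endo trifluoromethyl-bearing carbon at oxygen path is central.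

How evenly do the two forming bonds share the work on each path? In rising order of the synchronicity at the transition state: the endo trifluoromethyl-bearing carbon at oxygen path, 0.91, and the exo trifluoromethyl-bearing carbon at oxygen path, 0.92, about the same; the exo trifluoromethyl-bearing carbon at carbon path, 0.98, and the endo trifluoromethyl-bearing carbon at carbon path, 1.00, about the same.

Now the products. In rising order of the reaction energy in electronic energy between the separate, relaxed molecules of the two sides at ωB97M-V/def2-TZVP//B3LYP-D3(BJ)/def2-SVP in the gas phase: the endo trifluoromethyl-bearing carbon at carbon path, -33.6 kcal/mol; the exo trifluoromethyl-bearing carbon at carbon path, -32.3 kcal/mol; the endo trifluoromethyl-bearing carbon at oxygen path, -27.6 kcal/mol; the exo trifluoromethyl-bearing carbon at oxygen path, -26.1 kcal/mol. Does the reaction energy go along with the barrier here? Among the four paths, in every pair that differs in both, the lower barrier in electronic energy above the separated molecules at ωB97M-V/def2-TZVP//B3LYP-D3(BJ)/def2-SVP in the gas phase goes with the lower reaction energy between the separate, relaxed molecules of the two sides.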